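Question: how does the carboxylic acid `C=C=C(O)C(=O)O` rearrange into `[H]/[O+]=[C-]\OC(O)=C=C`, where along the path does the saddle point sit, and how high is the climb?

Start from the groups on the reacting atoms, read off `C=C=[C:1](O)[C:2](O)=[O:7]>>[H]/[O+]=[C-:2]\[O:7][C:1](O)=C=C`. C1 is the inner end of an allene unit and carries a hydroxyl group. It is bonded to C2, the carbon of the acid group, and C2 in turn carries a hydroxyl group of its own and the doubly bonded oxygen O7. In the product, O7 sits between C2 and C1, the allene and the hydroxyl group remain on C1, and C2 is drawn with only two neighbours, both of them oxygen atoms. So C1-O7 forms and C2-C1 breaks, and the reacting atoms C1, C2 and O7 make a ring of three atoms at the transition state.

From the structures alone, the forecaster pictured a bridged arrangement in which C1 would be bound to C2 and to O7 at once. The forecaster reasoned that the two-coordinate carbon of the product should lie at great energetic cost, so that the saddle point should come late. It reasoned that in a bridged shift of this kind the two bond changes should go together, and that the path should pass one saddle point with no intermediate. The forecaster thought that neither the allene nor the hydroxyl group on C1 would ease the bridged geometry, and that the carbene character of the product would add to the cost of the climb.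

Now follow the computed path from the reactant end. Two conventions are needed: what follows is electronic energy at B3LYP-D3(BJ)/def2-SVP in the gas phase wherever nothing else is named, with each barrier counted from the minimum at the reactant end of the path, and bond orders are Wiberg bond orders in the IAO basis and charges are IAO charges.

The thing to look at on the way up is the distance from O7 to C1, set against the carbon-carbon bond that still joins the acid group to the allene: 24% into the stretch of the path in which the bonds change, the electronic energy at B3LYP-D3(BJ)/def2-SVP in the gas phase stands at 87.6 kcal/mol above the minimum at the reactant end of the path; C1-O7 is 1.76 Å long (bond order 0.32), C2-C1 is 1.56 Å long (0.83).

Next comes the top of the path. The calculation finds a barrier of 92.6 kcal/mol in electronic energy above the minimum at the reactant end of the path at B3LYP-D3(BJ)/def2-SVP in the gas phase, and a single-point energy on the same geometry yields a barrier of 92.8 kcal/mol in electronic energy above the minimum at the reactant end of the path at ωB97M-V/def2-TZVP//B3LYP-D3(BJ)/def2-SVP in the gas phase. On the size of the climb, the blind forecast of 60.0 kcal/mol for the barrier in electronic energy above the minimum at the reactant end of the path at B3LYP-D3(BJ)/def2-SVP in the gas phase lies 32.6 kcal/mol under the calculated value.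

Where does that top lie within the bond changes? The transition state lies at 42% of the stretch of the path in which the bonds change. The blind forecast that the transition state would be late does not hold: judged by how far the bond changes have come, the transition state is central.

Beyond the top, look at the same two distances again, now with attention on how C2 stands relative to C1: 75% into the stretch of the path in which the bonds change, the electronic energy at B3LYP-D3(BJ)/def2-SVP in the gas phase stands at 83.9 kcal/mol above the minimum at the reactant end of the path; C1-O7 is 1.44 Å long (bond order 0.83), C2-C1 is 1.93 Å long (0.19).

Do the two bonds change side by side? C1-O7 is half changed at 34% of the stretch of the path in which the bonds change, whereas C2-C1 is half changed at 53% of that stretch. Turning to the sequence: the blind forecast that the two bonds would change together along the path does not hold: along the path C1-O7 changes before C2-C1.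

What remains is the number of stages, and here the forecast that the path would run in one stage holds: the path runs in one stage.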